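Two small molecules meet in `[CH:3]#[N+:7][NH-:1].FC(F)C[C:8]#[CH:4]>>FC(F)C[c:8]1[nH:1][n:7][cH:3][cH:4]1`. In the first partner, C3 carries one hydrogen and a triple bond to N7, and N7 carries the positive formal charge. Next to it stands N1, with one hydrogen and the negative formal charge. In the second partner, C4 is the terminal alkyne carbon with its hydrogen, and C8 bears a methylene group that leads on to a difluoromethyl end.

As drawn, from left to right, this step is a 1,3-dipolar cycloaddition of a nitrile imine to an alkyne.

Which bonds have to form? The new bonds are C3-C4 and N1-C8. Neither partner has a ring as drawn, and these two bonds close a five-membered ring in the product. There, N1 has its hydrogen, C3 and C4 each have theirs, and the side chain sits on C8. In the calculation, the reacting atoms form a ring of five atoms at the saddle point.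

How high is that saddle point, how much energy separates the two sides, and how far do these numbers differ from level to level? The saddle point and the minima on both sides were optimised at B3LYP-D3(BJ)/def2-SVP, and each further level here is a single point on those structures. Unless something else is named, an energy here is an electronic energy at B3LYP-D3(BJ)/def2-SVP in the gas phase and a barrier is counted from the separated molecules. The calculation gives a barrier that comes to 4.5 kcal/mol in electronic energy above the separated molecules at B3LYP-D3(BJ)/def2-SVP in the gas phase. Beside it stands a reaction energy of -112.6 kcal/mol in electronic energy between the separate, relaxed molecules of the two sides at B3LYP-D3(BJ)/def2-SVP in the gas phase.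

What does B3LYP-D3(BJ)/6-31G(d) give, with its different basis set? The step now has a barrier that comes to 3.4 kcal/mol in electronic energy above the separated molecules at B3LYP-D3(BJ)/6-31G(d)//B3LYP-D3(BJ)/def2-SVP in the gas phase. Its companion is a reaction energy of -113.5 kcal/mol in electronic energy between the separate, relaxed molecules of the two sides at B3LYP-D3(BJ)/6-31G(d)//B3LYP-D3(BJ)/def2-SVP in the gas phase. Going from B3LYP-D3(BJ)/def2-SVP to B3LYP-D3(BJ)/6-31G(d)//B3LYP-D3(BJ)/def2-SVP, in electronic energy in the gas phase, lowers the barrier, counted from the separated molecules, by 1.1 kcal/mol.

And B3LYP/6-31G(d), the next name in that family? Here the step shows a barrier that comes to 8.2 kcal/mol in electronic energy above the separated molecules at B3LYP/6-31G(d)//B3LYP-D3(BJ)/def2-SVP in the gas phase. With it comes a reaction energy of -108.6 kcal/mol in electronic energy between the separate, relaxed molecules of the two sides at B3LYP/6-31G(d)//B3LYP-D3(BJ)/def2-SVP in the gas phase. Going from B3LYP-D3(BJ)/def2-SVP to B3LYP/6-31G(d)//B3LYP-D3(BJ)/def2-SVP, in electronic energy in the gas phase, raises the barrier, counted from the separated molecules, by 3.7 kcal/mol.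

Another functional enters, in the basis set of the optimisation: what does PBE0-D3(BJ)/def2-SVP give? The saddle point stands at a barrier that comes to 4.0 kcal/mol in electronic energy above the separated molecules at PBE0-D3(BJ)/def2-SVP//B3LYP-D3(BJ)/def2-SVP in the gas phase. The two sides are separated by a reaction energy of -123.6 kcal/mol in electronic energy between the separate, relaxed molecules of the two sides at PBE0-D3(BJ)/def2-SVP//B3LYP-D3(BJ)/def2-SVP in the gas phase. Going from B3LYP-D3(BJ)/def2-SVP to PBE0-D3(BJ)/def2-SVP//B3LYP-D3(BJ)/def2-SVP, in electronic energy in the gas phase, moves the barrier, counted from the separated molecules, by 0.5 kcal/mol: the two values count as about the same.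

Then the basis set changes under that functional: what does PBE0-D3(BJ)/def2-TZVP give? The answer for the saddle point is a barrier that comes to 6.1 kcal/mol in electronic energy above the separated molecules at PBE0-D3(BJ)/def2-TZVP//B3LYP-D3(BJ)/def2-SVP in the gas phase. For the two sides there is a reaction energy of -116.1 kcal/mol in electronic energy between the separate, relaxed molecules of the two sides at PBE0-D3(BJ)/def2-TZVP//B3LYP-D3(BJ)/def2-SVP in the gas phase. Going from B3LYP-D3(BJ)/def2-SVP to PBE0-D3(BJ)/def2-TZVP//B3LYP-D3(BJ)/def2-SVP, in electronic energy in the gas phase, raises the barrier, counted from the separated molecules, by 1.6 kcal/mol.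

One question remains: what does ωB97M-V/def2-TZVP, in that same basis set, give for this step? Its result for the saddle point is a barrier that comes to 8.2 kcal/mol in electronic energy above the separated molecules at ωB97M-V/def2-TZVP//B3LYP-D3(BJ)/def2-SVP in the gas phase. For the two sides it has a reaction energy of -113.0 kcal/mol in electronic energy between the separate, relaxed molecules of the two sides at ωB97M-V/def2-TZVP//B3LYP-D3(BJ)/def2-SVP in the gas phase. Going from B3LYP-D3(BJ)/def2-SVP to ωB97M-V/def2-TZVP//B3LYP-D3(BJ)/def2-SVP, in electronic energy in the gas phase, raises the barrier, counted from the separated molecules, by 3.7 kcal/mol.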